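In `CC(C)(C)[S@@:7](=[O:2])[S:4][CH2:5]c1ccccc1F>>CC(C)(C)[S:7][OH:2].Fc1ccccc1[CH:5]=[S:4]` one bond has to be made, H5-O2, and two have to be broken, H5-C5 and S4-S7.

The step drawn here, read from left to right, is a syn elimination of a thiosulfinate over five centres, giving a thiocarbonyl compound and a sulfenic acid.

What sits at the reacting atoms of the thiosulfinate `CC(C)(C)[S@@:7](=[O:2])[S:4][CH2:5]c1ccccc1F`? S7 carries a tert-butyl group, a double bond to O2 and a single bond to S4, and it is drawn with a defined configuration. S4 links S7 to C5, a methylene carbon that holds H5, a second hydrogen and an ortho-fluorophenyl ring. The fluorine stands on the ring carbon next to the one bearing C5.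

Which atoms take part, and how are they connected? O2, S7, S4, C5 and H5 form a chain of four bonds in the reactant, and H5-O2 joins its two ends. At the saddle point these reacting atoms form a ring of five atoms.

What happens to the bonds between these atoms? H5 passes from C5 to O2. C5-S4 rises to a double bond, and S7-O2 drops to a single bond.

Where do the atoms end up? The sulfenic acid `CC(C)(C)[S:7][OH:2]` carries the former H5 on O2, and S7 has lost S4 as a neighbour. The thiocarbonyl compound `Fc1ccccc1[CH:5]=[S:4]` has S4 as a terminal atom, with the other hydrogen and the aryl ring on C5.

The geometries are those optimised in the gas phase, and a solvent model enters by single-point energies on them; the zero of every barrier is the reactant at its lowest located minimum; the barriers told here are electronic energies, all at B3LYP-D3(BJ)/def2-SVP. In the gas phase this step's barrier is 15.1 kcal/mol; in a conductor-like polarizable continuum model of toluene it is 15.5 kcal/mol; that makes a shift of +0.4 kcal/mol. Across the 96 steps counted in this class, the shift of the barrier has +0.5 kcal/mol as its median and +0.1 kcal/mol to +0.8 kcal/mol as the span of eight in ten; this step belongs to those counted and lies within that span. As for a further step of this class, the barrier in the gas phase plus 0.5 kcal/mol serves as the estimate of the one in the conductor-like model of toluene, plus or minus 0.4 kcal/mol, the span's greatest distance from the median; the margin speaks of the shift alone and leaves open whether the continuum model is right; the margin of this class is larger than half of its median shift (0.4 kcal/mol against 0.5 kcal/mol): in eight of ten counted steps the barrier shifts the same way, by +0.1 kcal/mol at one end and +0.8 kcal/mol at the other, so the class gives the direction and not the size. With this step's own numbers the rule reads 15.1 kcal/mol plus 0.5 kcal/mol, or 15.6 kcal/mol, while the conductor-like model of toluene gives 15.5 kcal/mol, a distance of 0.1 kcal/mol, inside the margin; the barrier in the gas phase, left as it is, lies 0.4 kcal/mol from the value computed in the conductor-like model of toluene. A basis as small as def2-SVP describes oxidised sulfur poorly. With the geometries unchanged, a better level, ωB97M-V/def2-TZVP, gives this step a gas-phase barrier of 24.8 kcal/mol.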